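In `COC(=O)[C:3]#[N+:8][S-:4].CC(=O)O[C:6]1=[CH:9]CCC1>>COC(=O)[C:3]1=[N:8][S:4][C@@H:9]2CCC[C@:6]12OC(C)=O`, the groups on and next to the reacting atoms can be read straight from the drawing. One partner, `COC(=O)[C:3]#[N+:8][S-:4]`, is a nitrile sulfide: a chain of three atoms, C3, N8 and S4, with a triple bond between C3 and N8, a formal positive charge on N8 and a formal negative charge on S4. C3 carries a methyl ester group through its carbonyl carbon, and S4 is the bare end of the chain. The other partner, `CC(=O)O[C:6]1=[CH:9]CCC1`, is a cyclopentene with an acetoxy group on its double bond. C6 holds the oxygen of that group, C9 holds a hydrogen, and three methylene groups close the ring between them.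

The two ends of the chain, C3 and S4, meet the two carbons of the double bond. The drawing pairs them in one of the two possible ways: C3 with C6, the carbon with the acetoxy group, and S4 with C9, the carbon with the hydrogen. The new carbon-carbon bond therefore joins the two atoms that carry the ester and acetoxy groups. N8 forms no new bond to either alkene carbon and stays between C3 and S4. The product, `COC(=O)[C:3]1=[N:8][S:4][C@@H:9]2CCC[C@:6]12OC(C)=O`, holds a new five-membered ring of C3, N8, S4, C9 and C6, fused to the old carbocycle through the two former alkene carbons. As drawn, C6 bears no hydrogen and has four non-hydrogen neighbours: the acetoxy oxygen, C3, C9 and a methylene carbon. C9 keeps its hydrogen and gains S4 as a neighbour. Both ester groups pass through the reaction unchanged.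

How high is the barrier to this ring closure?

No structure was relaxed in a solvent: each number there rests on single points at the gas-phase geometries and is set against the gas phase; energies are electronic, at B3LYP-D3(BJ)/def2-SVP, the barrier counted from the complex of the two partners; 0.5 kcal/mol or less counts as about the same. The calculation finds a barrier of 13.9 kcal/mol in the gas phase for the ring closure. With the conductor-like model, acetonitrile lowers the barrier by 0.4 kcal/mol; toluene lowers it by 0.2 kcal/mol: both count as about the same as in the gas phase. With SMD, acetonitrile leaves the barrier unchanged to the tenth of a kcal/mol; toluene raises it by 0.4 kcal/mol: both count as about the same as in the gas phase. For toluene SMD leaves the barrier 0.6 kcal/mol above the conductor-like model's, the larger of the two gaps between the models. By charge is meant the IAO charge. The labelled atoms are, as drawn, C3, the chain carbon bearing the ester group, N8, the chain nitrogen, S4, the chain sulfur, C6, the alkene carbon bearing the acetoxy group, and C9, the alkene carbon bearing the hydrogen; C3-C6 and S4-C9 form, C3-N8 goes from a triple to a double bond, and C6-C9 drops to a single bond. At the transition state the labelled atoms bear about as much charge, signs aside, as at the reactant end of the path. In every 100 steps computed alike whose labelled atoms bear about as much charge, signs aside, at the transition state, acetonitrile in the conductor-like model lowers the barrier in 46, raises it in 18 and leaves it about the same in 36: this step belongs to the 36 with about the same barrier; in SMD acetonitrile leaves this step's barrier about the same.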